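`[CH:1]#[N+:4][NH-:2].COC(=O)O[C:7]1=[CH:8]CCCC1`

The forecaster thought at once of the carbonate oxygen on C7 in `[CH:1]#[N+:4][NH-:2].COC(=O)O[C:7]1=[CH:8]CCCC1>>COC(=O)O[C@:7]12CCCC[C@H:8]1[NH:2][N:4]=[CH:1]2`. As drawn, from left to right, this step is a 1,3-dipolar cycloaddition of a nitrile imine to an alkene. Partner A is `[CH:1]#[N+:4][NH-:2]`, which bears C1, N2 and N4, and partner B is `COC(=O)O[C:7]1=[CH:8]CCCC1`, which bears C7 and C8. As drawn, C1 carries one hydrogen and is triply bonded to N4, which bears a formal positive charge, while N2 bears a formal negative charge and one hydrogen. In partner B, C7 and C8 are the two ends of a double bond inside a six-membered ring, and C7 also carries the oxygen of the carbonate group. The bonds C1-C7 and N2-C8 form, so a new ring of five atoms closes: C1, C7, C8, N2 and N4. It shares C7-C8 with the six-membered ring, and C7-C8 drops to a single bond. C1-N4 is drawn triple in partner A and double in the product.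

The forecaster reasoned that the oxygen would donate electron density into the double bond. That donation should make C8 the more nucleophilic end of the alkene, and C1 should act as the electrophilic end of the dipole. C7 would be a fully substituted alkene carbon turning quaternary, so C1-C7 should be the less favourable bond to form early. The forecaster expected a moderately uneven saddle point, with N2-C8 the shorter forming bond and C1-C7 the longer. Both bonds were expected to remain distant from their final single-bond lengths. The forecaster judged the dipole reactive and expected a small energy gap to the alkene. It reasoned that the alkene should pair well with the electrophilic carbon of the dipole. The new quaternary centre at C7 should raise the barrier. The forecaster inferred a figure from that balance and counted it from the complex of the two partners. The forecaster concluded that the transition state would lie early, since the forming bonds should stay long and the step should release much energy.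

Now the geometry of the saddle point. The optimised structure has C1-C7 at 2.25 Å at the transition state. The forecast of 2.35 Å for C1-C7 was 0.10 Å too long, which counts as a hit. Across the other side of the ring the calculation locates N2-C8 at 2.36 Å. The forecast of 2.15 Å for N2-C8 was 0.21 Å too short. The guess that N2-C8 would be the shorter forming bond and C1-C7 the longer did not hold. The closed ring has C1-C7 at 1.51 Å at the product end of the path and N2-C8 at 1.48 Å.

By bond order is meant the Wiberg bond order in the IAO basis, at B3LYP-D3(BJ)/def2-SVP. On that measure the saddle point carries a C1-C7 bond order of 0.29 at the transition state and an N2-C8 bond order of 0.26. The bonds already present in the two partners stand at a C1-N4 bond order of 2.12, a C7-C8 bond order of 1.56 and an N4-N2 bond order of 1.47. The two forming bonds have made 28% of their change in bond order on average. The blind forecast that the transition state would be early holds: the saddle point is early.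

The energy of the step comes in here. Unless the sentence names something else, read every energy as enthalpy at ωB97M-V/def2-TZVP on geometries from B3LYP-D3(BJ)/def2-SVP in the gas phase and every barrier as measured from the complex of the two partners. Of the two pairings of frontier orbitals, the gap from the HOMO of partner B to the LUMO of partner A at B3LYP-D3(BJ)/def2-SVP, 5.9 eV, is smaller than the gap from the HOMO of partner A to the LUMO of partner B at B3LYP-D3(BJ)/def2-SVP, 6.8 eV. Reshaping the partners for the saddle point has its price: the electronic distortion energy of partner B at B3LYP-D3(BJ)/def2-SVP in the gas phase, 9.4 kcal/mol, is smaller than that of partner A, 14.7 kcal/mol. A continuum medium enters the picture as well: the barrier, counted from the separated molecules, rises by 1.5 kcal/mol on the way from the gas phase into the SMD (solvation model based on density) continuum model of toluene, at B3LYP-D3(BJ)/def2-SVP, in electronic energy. The barrier, counted from the separated molecules, rises by 3.2 kcal/mol on the way from the gas phase into the SMD (solvation model based on density) continuum model of acetonitrile, at B3LYP-D3(BJ)/def2-SVP, in electronic energy. The step as a whole carries a -52.1 kcal/mol reaction energy in enthalpy between the minima at the two ends of the path at ωB97M-V/def2-TZVP//B3LYP-D3(BJ)/def2-SVP in the gas phase. The climb from the complex remains. One set of structures, the saddle point and the minima on both sides as optimised at B3LYP-D3(BJ)/def2-SVP, gives a barrier in enthalpy above the complex of the two partners in the gas phase of 16.7 kcal/mol at B3LYP-D3(BJ)/def2-SVP, 19.0 kcal/mol at M06-2X/def2-TZVP, 15.8 kcal/mol at PBE0-D3(BJ)/def2-SVP, 19.3 kcal/mol at ωB97X-D/6-311+G(d,p) and 18.5 kcal/mol at ωB97M-V/def2-TZVP. The blind forecast of 13.0 kcal/mol for the barrier in enthalpy above the complex of the two partners at ωB97M-V/def2-TZVP//B3LYP-D3(BJ)/def2-SVP in the gas phase was 5.5 kcal/mol too low.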